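Let us put the reactant on the board, `C[C:7](C)=[N:9]N[C:5](=O)[OH:2]`, and read what sits around the reacting atoms. C7 carries two methyl groups and is drawn with a double bond to N9. N9 is joined to a second nitrogen that bears a hydrogen, and that nitrogen is joined to C5. C5 in turn carries a carbonyl oxygen and the hydroxyl oxygen O2. Beside it we draw the product, `C[C:7](C)([N:9]1N[C:5]1=O)[OH:2]`. There N9, the other nitrogen and C5 make up a ring of three atoms with the carbonyl group kept on C5, and C7 now holds its two methyl groups, N9 and the hydroxyl group.

What has to happen is then plain from the two drawings. C5-N9 forms, and that closes the small ring. C7-O2 forms. C5-O2 breaks. C7-N9 drops to a single bond. The reacting atoms C5, N9, C7 and O2 form a ring of four atoms at the transition state.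

Somebody who saw only these drawings made a forecast, and we retell it briefly. The forecaster reasoned that the attack of the lone pair on N9 at C5 would be the natural opening motion. It reasoned that C5-O2 would weaken only once C5 had become tetrahedral-like, and that the oxygen would then swing over to C7. From this the forecaster concluded that the ring closure would come ahead of the loss of the hydroxyl group from C5, and that the path would show two distinct stages. The forecaster judged the small-ring product to be costly and therefore expected a late transition state. A hydroxyl group migrating through a four-centre arrangement should, in the forecaster's view, demand a large barrier.

Now we walk the path. Two conventions before any number: energies are given in electronic energy at B3LYP-D3(BJ)/def2-SVP in the gas phase, unless something else is named, and a barrier is counted from the minimum at the reactant end of the path. Also, by bond order is meant the Wiberg bond order in the IAO basis.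

We begin at the reactant end and look at where N9 stands relative to C5, and O2 relative to C7: at 1% of the stretch of the path in which the bonds change the electronic energy at B3LYP-D3(BJ)/def2-SVP in the gas phase is 44.2 kcal/mol above the minimum at the reactant end of the path, with C5-N9 at 2.02 Å (bond order 0.08), C7-O2 at 2.38 Å (0.02), C5-O2 at 1.39 Å (0.96).

The top of the path is the next thing to ask about. In the calculation the step has a 76.3 kcal/mol barrier in electronic energy above the minimum at the reactant end of the path at B3LYP-D3(BJ)/def2-SVP in the gas phase. A single-point energy on the same geometries gives a 72.4 kcal/mol barrier in electronic energy above the minimum at the reactant end of the path at ωB97M-V/def2-TZVP//B3LYP-D3(BJ)/def2-SVP in the gas phase. On the height of it: the blind forecast of 55.0 kcal/mol for the barrier in electronic energy above the minimum at the reactant end of the path at B3LYP-D3(BJ)/def2-SVP in the gas phase came out 21.3 kcal/mol too low.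

Where along the stretch does that top lie? We find that the transition state lies at 48% of the stretch of the path in which the bonds change. The blind forecast that the transition state would be late does not hold: judged by how far the bond changes have come, the transition state is central.

Next we ask how the two bonds to the wandering oxygen behave relative to each other. For these two, along the path C7-O2 and C5-O2 change together. As for the ring closure against the departure of O2 from C5, the blind forecast that C5-N9 would change before C5-O2 along the path stays open: the calculation does not settle it. Regarding the shape of the path as a whole, the forecast that the path would run in two stages does not hold: the path runs in one stage.

Finally we go to the product end and look at the same three distances once more, the closed ring bond, the new bond from C7 to oxygen, and the gap that has opened between C5 and O2: at 100% of the stretch of the path in which the bonds change the electronic energy at B3LYP-D3(BJ)/def2-SVP in the gas phase is 43.7 kcal/mol above the minimum at the reactant end of the path, with C5-N9 at 1.41 Å (bond order 0.96), C7-O2 at 1.43 Å (0.95), C5-O2 at 2.28 Å (0.04).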